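Which groups sit on the ring of `C[n:7]1[n:1][n:5][c:3](-c2ccc(-c3ccc(Br)cc3)cc2)[n:8]1`? A methyl group stands on N7. C3 carries a phenyl ring, and at the para position of that phenyl ring stands a second phenyl ring with bromine at its own para position. N1, N5 and N8 carry no substituent. The tetrazole ring has five atoms, four of them nitrogen, and C3 is its one carbon. Going round it from N7, one way passes N8 to reach C3, and the other way passes N1 and N5.

What does the step do to this ring? As drawn, the reaction is `C[n:7]1[n:1][n:5][c:3](-c2ccc(-c3ccc(Br)cc3)cc2)[n:8]1>>C[N-:7][N+:8]#[C:3]c1ccc(-c2ccc(Br)cc2)cc1.[N:1]#[N:5]`. C3-N5 breaks. N7-N1 breaks. Both are ring bonds, so the ring opens at two places and two fragments result. N1 and N5 are the two neighbouring atoms without a substituent, and they leave as `N#N`. The other fragment, `C[N-:7][N+:8]#[C:3]c1ccc(-c2ccc(Br)cc2)cc1`, is the open chain of N7, N8 and C3.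

What remains at the substituted atoms? C3 and N7 each keep N8 as a neighbour, and N8 now links them in the chain. The methyl group stays on N7, and the biaryl group stays on C3.

How do the products look as drawn? N1-N5 is drawn as a triple bond in the dinitrogen. C3-N8 is drawn as a triple bond in the open chain, with a formal positive charge on N8 and a formal negative charge on N7. The reactant shows no formal charges, and the two charges of the chain cancel, so neither fragment bears a net charge.

How high is the saddle point between the closed ring and these two fragments?

Energies are electronic, at B3LYP-D3(BJ)/def2-SVP; the barrier is counted from the minimum at the reactant end of the path; each number in a solvent rests on single points at the gas-phase geometries and is set against the gas phase; 0.5 kcal/mol or less counts as about the same. For this step the calculation finds a barrier of 44.1 kcal/mol in the gas phase.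

And how far does that barrier differ at the same geometries?

In the conductor-like model acetonitrile raises the barrier by 3.2 kcal/mol and toluene raises it by 1.8 kcal/mol. In SMD acetonitrile raises the barrier by 4.4 kcal/mol and toluene raises it by 2.7 kcal/mol. Between the conductor-like model and SMD the barrier differs most for acetonitrile: by 1.2 kcal/mol, SMD's being the higher.

The charges are IAO charges. The labelled atoms are the ring atoms of the tetrazole as drawn, N7, N1, N5, C3 and N8; at them C3-N5 and N7-N1 break, and C3-N8 and N1-N5 are drawn as triple bonds in the products. At the transition state the labelled atoms bear 0.50 e less charge, signs aside, than at the reactant end of the path. In every 100 steps computed alike whose labelled atoms bear over 0.10 e less charge, signs aside, at the transition state, acetonitrile in the conductor-like model lowers the barrier in 31, raises it in 34 and leaves it about the same in 35: this step belongs to the 34 with the higher barrier; in SMD acetonitrile raises this step's barrier.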